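Amino groups sit on both carbons of the reacting chain in `C[NH:7][NH:9][CH:1](N)[CH:4](N)N>>C/[N:7]=[NH+:9]/[CH-:1]N.N[CH2:4]N`: one on C1 and two on C4, with a methyl group on N7 at the other end of the chain. The class of this step gathers steps that start from one molecule, drawn from a public data set and recomputed alike, in each of which, as here, a carbon-hydrogen bond forms, a carbon-carbon bond breaks, a hydrogen-nitrogen bond breaks and a nitrogen-nitrogen single bond becomes a double bond. The class takes in which changing bonds share an atom and leaves out all else in a structure; in size the members go up to 10 non-hydrogen atoms.

The reactant `C[NH:7][NH:9][CH:1](N)[CH:4](N)N` is a hydrazine: N7 carries the methyl group and H7, and N9 carries one hydrogen and is bonded to C1. C1 and C4 form a two-carbon unit, and each of these carbons carries one hydrogen beside its amino groups. The four heavy atoms N7, N9, C1 and C4 make an open chain, with H7 on the nitrogen end and C4 on the carbon end. In this step, C1-C4 breaks, N7-H7 breaks and C4-H7 forms, and one molecule splits into two. H7 is bonded to N7 in the reactant and to C4 in the product. The fragment `C/[N:7]=[NH+:9]/[CH-:1]N` has a new nitrogen-nitrogen double bond between N7 and N9. In it, N7 bears the methyl group, N9 bears a formal positive charge, and C1, with its amino group and one hydrogen, bears a formal negative charge. The other fragment, `N[CH2:4]N`, is diaminomethane, in which C4 now bears two hydrogens, the former H7 among them, and two amino groups.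

Geometries from B3LYP-D3(BJ)/def2-SVP; on them electronic energies in the gas phase, barriers from the minimum at the reactant end of the path. The barrier of this step: 55.6 kcal/mol at B3LYP-D3(BJ)/def2-SVP; 64.6 kcal/mol at ωB97M-V/def2-TZVP; the move, +9.0 kcal/mol. The 57 steps of its class computed alike show +7.3 kcal/mol in the median for that change, eight of ten between +5.9 kcal/mol and +8.8 kcal/mol: this step lies over the upper end of that span. To estimate the barrier at ωB97M-V/def2-TZVP of a next step computed alike, take its barrier at B3LYP-D3(BJ)/def2-SVP, add the median of the class and keep 1.5 kcal/mol as allowance; eight of ten or more of the counted steps lay inside. Taken as it is, this step's barrier at B3LYP-D3(BJ)/def2-SVP misses the one at ωB97M-V/def2-TZVP by 9.0 kcal/mol; adding the median gives 62.9 kcal/mol and leaves 1.7 kcal/mol: outside the allowance. This step is itself among the 57 steps counted.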